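The drawing `O=[N+]([O-])c1ccc([N:7]=[N+:8]=[N-:2])cc1.CO/[CH:1]=[CH:6]/C>>CO[C@H:1]1[N:7](c2ccc([N+](=O)[O-])cc2)[N:8]=[N:2][C@@H:6]1C` places a para-nitrophenyl ring on N7, puts N8 in the middle of the chain of three nitrogens and leaves the terminal N2 with no substituent, while the alkene carbon C1 bears a methoxy group and the alkene carbon C6 a methyl group. As drawn, from left to right, this step is a 1,3-dipolar cycloaddition of an azide to an alkene. Two bonds form, N7-C1 and N2-C6, and they close the product ring of five atoms: C1, N7, N8, N2 and C6. In the same step, C1-C6 drops to a single bond and N7-N8 drops to a single bond. How high is the barrier of this step? Which kind of energy stands behind that figure, and from which starting point is it counted?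

Energies are given in electronic energy at ωB97M-V/def2-TZVP//B3LYP-D3(BJ)/def2-SVP in the gas phase and a barrier is counted from the separated molecules, unless something else is named. The calculation finds a 17.6 kcal/mol barrier in electronic energy above the separated molecules at ωB97M-V/def2-TZVP//B3LYP-D3(BJ)/def2-SVP in the gas phase. Zero-point energy is the first addition to the bare electronic energy. The step then carries an 18.4 kcal/mol barrier in electronic energy with zero-point energy above the separated molecules at ωB97M-V/def2-TZVP//B3LYP-D3(BJ)/def2-SVP in the gas phase. At B3LYP-D3(BJ)/def2-SVP in the gas phase, electronic energy with zero-point energy in place of electronic energy moves the barrier, counted from the separated molecules, by 0.8 kcal/mol: the two values count as about the same. Enthalpy is the next kind of energy. The same saddle point has an 18.1 kcal/mol barrier in enthalpy above the separated molecules at ωB97M-V/def2-TZVP//B3LYP-D3(BJ)/def2-SVP in the gas phase. At B3LYP-D3(BJ)/def2-SVP in the gas phase, enthalpy in place of electronic energy moves the barrier, counted from the separated molecules, by 0.5 kcal/mol: the two values count as about the same. Free energy comes next, at the start in its harmonic form. Here the step carries a 30.5 kcal/mol barrier in free energy (harmonic, 1 atm) above the separated molecules at ωB97M-V/def2-TZVP//B3LYP-D3(BJ)/def2-SVP in the gas phase. At B3LYP-D3(BJ)/def2-SVP in the gas phase, free energy (harmonic, 1 atm) in place of electronic energy raises the barrier, counted from the separated molecules, by 12.9 kcal/mol. The treatment of low modes after Grimme gives each vibration an entropy between that of a harmonic oscillator and that of a free rotor, the softer the vibration the closer to the rotor, while zero-point energy and enthalpy stay harmonic. With this treatment the calculation yields a 31.8 kcal/mol barrier in free energy (low modes after Grimme, 1 atm) above the separated molecules at ωB97M-V/def2-TZVP//B3LYP-D3(BJ)/def2-SVP in the gas phase. The last choice within free energy is the standard state. At the standard concentration the harmonic treatment stands at a 28.6 kcal/mol barrier in free energy (harmonic, 1 M) above the separated molecules at ωB97M-V/def2-TZVP//B3LYP-D3(BJ)/def2-SVP in the gas phase. The treatment of low modes at that concentration stands at a 29.9 kcal/mol barrier in free energy (low modes after Grimme, 1 M) above the separated molecules at ωB97M-V/def2-TZVP//B3LYP-D3(BJ)/def2-SVP in the gas phase.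

All of these values count from the separated molecules. The other starting point is the complex that the two partners form. From that complex the saddle point lies at a 23.3 kcal/mol barrier in electronic energy above the complex of the two partners at ωB97M-V/def2-TZVP//B3LYP-D3(BJ)/def2-SVP in the gas phase. The corresponding free energy with the treatment of low modes is a 24.6 kcal/mol barrier in free energy (low modes after Grimme, 1 M) above the complex of the two partners at ωB97M-V/def2-TZVP//B3LYP-D3(BJ)/def2-SVP in the gas phase. How far apart do the two zeros lie? Counted from the complex of the two partners the barrier in electronic energy at B3LYP-D3(BJ)/def2-SVP in the gas phase is 7.7 kcal/mol higher than counted from the separated molecules. Keep basis-set superposition in mind: with a double-zeta basis, partners that sit close use each other's basis functions, so the complex and the saddle point both come out a few kcal/mol too low relative to the separated molecules.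

Where does the step lead? The step has a -23.5 kcal/mol reaction energy in electronic energy between the minima at the two ends of the path at B3LYP-D3(BJ)/def2-SVP in the gas phase. The path has a -29.4 kcal/mol reaction energy in electronic energy between the minima at the two ends of the path at ωB97M-V/def2-TZVP//B3LYP-D3(BJ)/def2-SVP in the gas phase.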